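The bonds that have to be made and broken carry their atom labels in the reaction as drawn: `COC(=O)C[N-:5]/[N+:6](C)=[N:9]/C.FC(F)(F)[C:3]#[CH:1]>>COC(=O)C[N:5]1[N:6](C)[N:9](C)[CH:1]=[C:3]1C(F)(F)F`. As drawn, from left to right, this step is a 1,3-dipolar cycloaddition of an azimine to an alkyne. Two bonds have to be made, N9-C1 and N5-C3, and both are new on the product side. No atom leaves either molecule, and no bonded pair of atoms comes apart in the drawing: what is lost lies within multiple bonds. N9-N6, a double bond in the azimine, drops to a single bond. C1-C3, a triple bond in the alkyne, stands as a double bond in the product.

The azimine is an open chain of three nitrogen atoms. N5, at one end, carries the formal negative charge, and N6, in the middle, carries the formal positive charge. N9 stands at the other end. N6 and N9 each bear a methyl group. N5 bears a methylene group, which is joined to the carbonyl carbon of a methyl ester. The alkyne is a small molecule with a terminal triple bond: C1 bears a hydrogen atom and C3 bears a trifluoromethyl group. N9 is therefore the atom that bonds to the hydrogen-bearing carbon, and N5 the atom that bonds to the carbon with the trifluoromethyl group. The product is one neutral molecule, drawn with no formal charges. Its five-membered ring holds three adjacent nitrogen atoms and two carbon atoms, running N5, N6, N9, C1, C3 and closing at C3-N5.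

By reaction energy is meant the difference between the separate, relaxed molecules of the two sides; electronic energies in the gas phase are used throughout; the two levels differ in how the energy is computed, not in the structures: the geometries are those of B3LYP-D3(BJ)/def2-SVP. This step's reaction energy is -54.8 kcal/mol at B3LYP/def2-SVP and -62.7 kcal/mol at B3LYP-D3(BJ)/def2-SVP; the shift is -7.9 kcal/mol. Within the class, over 413 counted steps, the shift has its median at -8.1 kcal/mol; -9.8 kcal/mol to -6.8 kcal/mol holds eight of ten; this step is among those counted and lies inside that span. With a further step of this class in hand, its reaction energy at B3LYP/def2-SVP less 8.1 kcal/mol stands for the one at B3LYP-D3(BJ)/def2-SVP, usually to within 1.7 kcal/mol, as far as that span reaches from the median; it is the shift's spread that the margin measures: how near either level comes to the true value is another matter. Worked on this step, -54.8 kcal/mol less 8.1 kcal/mol makes -62.9 kcal/mol; at B3LYP-D3(BJ)/def2-SVP the calculation gives -62.7 kcal/mol, 0.2 kcal/mol away, inside the margin.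

How often such an estimate holds was counted on some computed cases of the class; for further cases it may hold less often.

B3LYP-D3(BJ)/def2-SVP puts this step's reaction energy too low: on the same geometries ωB97M-V/def2-TZVP gives -59.6 kcal/mol.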